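Let us begin with what stands on the board. On the diene `F/[CH:5]=[CH:3]/[CH:1]=[CH2:7]` a fluorine stands on the terminus C5, C3 and C1 lie in the middle, and C7 at the other terminus is a plain methylene end. On the aldehyde `CC(C)[CH:4]=[O:2]` the carbonyl carbon C4 carries an isopropyl group and one hydrogen, and it is double-bonded to O2.

These two molecules can meet in two ways. In the meta arrangement C7-C4 and C5-O2 form, as in `F/[CH:5]=[CH:3]/[CH:1]=[CH2:7].CC(C)[CH:4]=[O:2]>>CC(C)[C@@H:4]1[CH2:7][CH:1]=[CH:3][C@H:5](F)[O:2]1`. In the ortho arrangement C5-C4 and C7-O2 form, as in `F/[CH:5]=[CH:3]/[CH:1]=[CH2:7].CC(C)[CH:4]=[O:2]>>CC(C)[C@H:4]1[C@@H:5](F)[CH:3]=[CH:1][CH2:7][O:2]1`. Either way C4-O2 drops to a single bond, the two double bonds of the diene drop to single bonds, and C1-C3 rises to a double bond.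

Each arrangement comes under two names, endo and exo, and that gives us four paths. The meta products, `CC(C)[C@@H:4]1[CH2:7][CH:1]=[CH:3][C@H:5](F)[O:2]1` and `CC(C)[C@@H:4]1[CH2:7][CH:1]=[CH:3][C@@H:5](F)[O:2]1`, have fluorine and the ring oxygen on the one carbon C5, with the isopropyl group on C4 next to O2. The ortho products, `CC(C)[C@@H:4]1[O:2][CH2:7][CH:1]=[CH:3][C@@H:5]1F` and `CC(C)[C@H:4]1[O:2][CH2:7][CH:1]=[CH:3][C@@H:5]1F`, have the fluorine carbon C5 bonded to C4, and O2 bonded to C7. All four products hold a six-membered ring.

From these structures the forecaster reasoned that a lone pair of fluorine would feed into the diene. The forecaster thought that the largest donor lobe would lie on C7 and that C4 would be the electron-poor end of the carbonyl. It reasoned that this match would bond C7 to C4 and C5 to O2. The forecaster expected that the ortho paths would force C5 onto the carbonyl carbon and set fluorine beside the isopropyl-bearing carbon, and it judged that both ortho paths would lie above both meta paths. The forecaster argued that the aldehyde would have no unsaturated group to help the endo arrangement, and it expected that exo would give the lower barrier in each pair. Within the ortho pair the forecaster expected that endo would be the highest of all.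

What follows is electronic energy at ωB97M-V/def2-TZVP on geometries from B3LYP-D3(BJ)/def2-SVP in the gas phase wherever nothing else is named, with each barrier counted from the separated molecules. As for the four barriers, the blind forecast that the barriers would rise in the order the exo meta path, the endo meta path, the exo ortho path and the endo ortho path does not hold: in rising order of the barrier in electronic energy above the separated molecules at ωB97M-V/def2-TZVP//B3LYP-D3(BJ)/def2-SVP in the gas phase: the endo meta path, 22.9 kcal/mol; the exo meta path, 24.2 kcal/mol; the endo ortho path, 28.1 kcal/mol, and the exo ortho path, 28.4 kcal/mol, about the same.

Now we walk each path to its transition state, where the reacting atoms form a ring of six atoms. Bond orders are Wiberg bond orders in the IAO basis and charges are IAO charges, at B3LYP-D3(BJ)/def2-SVP.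

Start with the endo meta drawing, where C7-C4 and C5-O2 are the new bonds. There the two forming bonds have made 39% of their change in bond order on average at the transition state of the endo meta path, and the transition state of the endo meta path is early. Next comes the endo ortho drawing, with C5-C4 and C7-O2 as the new bonds. Here the two forming bonds have made 42% of their change in bond order on average at the transition state of the endo ortho path, and the transition state of the endo ortho path is central. The exo ortho drawing has those same two new bonds. In that drawing the two forming bonds have made 41% of their change in bond order on average at the transition state of the exo ortho path, and the transition state of the exo ortho path is central. The exo meta drawing returns us to C7-C4 and C5-O2. There the two forming bonds have made 38% of their change in bond order on average at the transition state of the exo meta path, and the transition state of the exo meta path is early.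

Let us put the two meta paths next to each other. In the calculation, the barrier in electronic energy above the separated molecules at ωB97M-V/def2-TZVP//B3LYP-D3(BJ)/def2-SVP in the gas phase of the endo meta path lies 1.3 kcal/mol below that of the exo meta path. The endo meta path is favoured over the exo meta path, of the paths computed.

What of the balance between the two forming bonds at each transition state? In rising order of the synchronicity at the transition state: the exo meta path, 0.80, and the endo meta path, 0.82, about the same; the exo ortho path, 0.91, and the endo ortho path, 0.92, about the same.

We look next at the four products. In rising order of the reaction energy in electronic energy between the separate, relaxed molecules of the two sides at ωB97M-V/def2-TZVP//B3LYP-D3(BJ)/def2-SVP in the gas phase: the exo meta path, -36.2 kcal/mol; the endo meta path, -33.9 kcal/mol; the endo ortho path, -27.4 kcal/mol, and the exo ortho path, -27.3 kcal/mol, about the same. Does the reaction energy go along with the barrier here? Among the four paths, in four of the five pairs that differ in both, the lower barrier in electronic energy above the separated molecules at ωB97M-V/def2-TZVP//B3LYP-D3(BJ)/def2-SVP in the gas phase goes with the lower reaction energy between the separate, relaxed molecules of the two sides, in the other one with the higher.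

We turn to the charges at the four transition states, beginning with the diene termini. The endo meta structure has C5 with a charge of 0.29 e at the transition state of the endo meta path and C7 with a charge of -0.30 e. The endo ortho structure has C5 with a charge of 0.13 e at the transition state of the endo ortho path and C7 with a charge of -0.13 e. The exo ortho structure carries C5 with a charge of 0.14 e at the transition state of the exo ortho path and C7 with a charge of -0.13 e. The exo meta structure carries C5 with a charge of 0.30 e at the transition state of the exo meta path and C7 with a charge of -0.30 e. The carbonyl oxygen is the atom left to read. On the two endo structures we read O2 with a charge of -0.47 e at the transition state of the endo meta path and O2 with a charge of -0.43 e at the transition state of the endo ortho path. On the two exo structures we read O2 with a charge of -0.44 e at the transition state of the exo ortho path and O2 with a charge of -0.46 e at the transition state of the exo meta path. Does the charge on O2 go along with the barrier here? Among the four paths, in every pair that differs in both, the lower barrier in electronic energy above the separated molecules at ωB97M-V/def2-TZVP//B3LYP-D3(BJ)/def2-SVP in the gas phase goes with the more negative charge on O2 at the transition state; in two further pairs the barrier differs though that charge does not.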